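`N1(CCCCC1)[C@@H](c1ccc(F)cc1)c1c2c(cc[c:9]1[O-:5])[nH]cc2.[Br:7][CH2:6]c1ccc(F)cc1`

The bonds at stake are O5-C6 and C6-Br7, and the reaction as drawn places them: `N1(CCCCC1)[C@@H](c1ccc(F)cc1)c1c2c(cc[c:9]1[O-:5])[nH]cc2.[Br:7][CH2:6]c1ccc(F)cc1>>c1cc(ccc1[CH2:6][O:5][c:9]1c([C@H](c2ccc(F)cc2)N2CCCCC2)c2c(cc1)[nH]cc2)F.[Br-:7]`. Reading from left to right, O5-C6 forms and C6-Br7 breaks. The change drawn is a halide displacement at carbon by an aryloxide.

What sits on the reacting atoms? O5 carries the formal negative charge and is bonded to C9, a carbon of the six-membered ring of an indole. The ring carbon next to C9 bears a stereogenic carbon with a hydrogen, a fluorophenyl ring and the nitrogen of a saturated six-membered ring. C6 is a methylene carbon with two hydrogens, Br7 and a fluorophenyl ring of its own. In the products O5 is an ether oxygen with no formal charge, joined to both C9 and C6, and Br7 stands alone as bromide.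

How long are the forming and breaking bonds at the transition state? The transition state has O5-C6 at 2.12 Å and C6-Br7 at 2.40 Å at the saddle point. Beside these stand C6-Br7 at 1.98 Å at the path's start and O5-C6 at 1.44 Å in the path's last minimum.

What arrangement do O5, C6 and Br7 take at the saddle point? The optimised structure shows an angle O5-C6-Br7 of 164° in the transition structure.

A second measure of these bonds is the bond order. Throughout, GFN2-xTB gave the Wiberg bond orders and the charges. How much bonding do O5-C6 and C6-Br7 show at the transition state? The computation gives a bond order of 0.28 for O5-C6 at the saddle point and a bond order of 0.50 for C6-Br7.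

The bond from O5 into the ring, O5-C9, is drawn single on both sides of the reaction. What does the computed structure say of it? Here the saddle point has a bond order of 1.29 for O5-C9.

As drawn, the negative charge stands on O5 of the substrate and, among the products, on Br7. Which partner gives electrons at the saddle point? The substrate has given up charge at the transition state, and the fluorobenzyl bromide has taken up charge at the saddle point.

How high does the barrier lie? Both geometries and energies stem from OrbMol v2, which is a neural network potential. From here on, counting starts at the complex of the two partners, in gas-phase electronic energy, save where noted. For this step the computation yields a barrier that comes to 11.2 kcal/mol. The barrier belongs to a single initial conformer. The potential imitates ωB97M-V with def2-TZVPD.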